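`CC[c:9]1o[cH:2][cH:7][cH:6]1.C[N:5]=[O:1]`

An ethyl group or a bromine atom sits directly on C9 of the furan ring, and C9 is a reacting atom that gains a bond. The ethyl member starts from `CC[c:9]1[cH:6][cH:7][cH:2]o1`, the bromo member from `Br[c:9]1[cH:6][cH:7][cH:2]o1`, and both meet the same partner, `CN=O`. Next to C9 stand the ring oxygen and C6; the other carbon bound to the ring oxygen, C2, carries a hydrogen and gains a bond too. The ethyl member runs as `CC[c:9]1o[cH:2][cH:7][cH:6]1.C[N:5]=[O:1]>>CC[C@@:9]12O[C@@H:2]([CH:7]=[CH:6]1)[N:5](C)[O:1]2`. Two bonds form, C2-N5 and C9-O1, and N5-O1 of the partner drops to a single bond. In the ring, C7-C6 rises to a double bond, while C2-C7 and C6-C9 drop to single bonds. At the transition state of both members the reacting atoms form a ring of six atoms, exo.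

The forecaster reasoned that donation from the furan into the nitroso partner should drive the reaction. The forecaster pictured some positive character on C9 in the transition state. An ethyl group should stabilize that character, and bromine should destabilize it. Bromine should also lower the donor ability of the furan. The forecaster concluded that the ethyl member would have the lower barrier and guessed a gap between the two members.

Barriers are counted from the separated molecules; unless something else is named they are given in electronic energy, in the gas phase, at ωB97M-V/def2-TZVP//B3LYP-D3(BJ)/def2-SVP. The blind forecast that the ethyl member would have the lower barrier holds: the barrier in electronic energy above the separated molecules at ωB97M-V/def2-TZVP//B3LYP-D3(BJ)/def2-SVP in the gas phase for the ethyl member, 19.8 kcal/mol, is lower than that for the bromo member, 22.8 kcal/mol. As for the size of the difference, the blind forecast of 1.5 kcal/mol for the gap by which the ethyl member would lie below the other, both barriers taken in electronic energy above the separated molecules at ωB97M-V/def2-TZVP//B3LYP-D3(BJ)/def2-SVP in the gas phase, came out 1.5 kcal/mol too small, which counts as a hit. With the group on C9 exchanged, the calculation shows that the barrier in electronic energy above the separated molecules at ωB97M-V/def2-TZVP//B3LYP-D3(BJ)/def2-SVP in the gas phase of the bromo member lies 3.0 kcal/mol above that of the ethyl member. At the geometry's own level, the barrier in electronic energy above the separated molecules at B3LYP-D3(BJ)/def2-SVP in the gas phase for the ethyl member, 14.7 kcal/mol, is lower than that for the bromo member, 16.0 kcal/mol.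

For the progress of the bonds, by bond order is meant the Wiberg bond order in the IAO basis, at B3LYP-D3(BJ)/def2-SVP. The transition states come next, beginning at the carbon that carries the group, with C9-O1. C9-O1 at the transition state of the ethyl member, 2.12 Å, is shorter than that bond at the transition state of the bromo member, 2.21 Å. At C2, the carbon with the hydrogen, C2-N5 at the transition state of the bromo member, 1.73 Å, is shorter than that bond at the transition state of the ethyl member, 1.79 Å. Within each member, at the transition state of the ethyl member, C2-N5 is further along than C9-O1, and at the transition state of the bromo member, C9-O1 is less advanced than C2-N5. Between the members, the two members are about the same in the share of its change in bond order that C2-N5 has made and the share of its change in bond order that C9-O1 has made, all at the transition state. The transition state is central in both members.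

The step ends at `CC[C@:9]12[CH:6]=[CH:7][C@H:2](O1)[N:5](C)[O:1]2` for the ethyl member and at `C[N:5]1[O:1][C@@:9]2(Br)[CH:6]=[CH:7][C@@H:2]1O2` for the bromo member. The reaction energy in electronic energy between the separate, relaxed molecules of the two sides at ωB97M-V/def2-TZVP//B3LYP-D3(BJ)/def2-SVP in the gas phase for the bromo member, -8.3 kcal/mol, is higher than that for the ethyl member, -9.5 kcal/mol. Does the C9-O1 distance at the transition state go along with the barrier here? In this pair the lower barrier in electronic energy above the separated molecules at ωB97M-V/def2-TZVP//B3LYP-D3(BJ)/def2-SVP in the gas phase goes with the shorter C9-O1 distance at the transition state.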